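Could you take me through this step from its structures, and tell me what margin to keep on a further step of its class?

Gladly, and we begin with what sits at the reacting atoms in the drawing: `Clc1cc[n:6]cc1.Clc1ccc([C:4](=[O:9])[O:8][OH:5])cc1>>Clc1cc[n+:6]([O-:5])cc1.Clc1ccc([C:4]([OH:9])=[O:8])cc1`.

As drawn, from left to right, this step is an oxidation of a pyridine at nitrogen to its N-oxide by a peracid.

The first molecule, `Clc1cc[n:6]cc1`, is a pyridine ring of six atoms with N6 as its one nitrogen. Chlorine stands on the ring carbon opposite N6, both ring neighbours of N6 are carbons, and N6 itself has no hydrogen and no formal charge. The second molecule, `[O:9]=[C:4]([O:8][OH:5])c1ccc(Cl)cc1`, is the peracid: a benzene ring with chlorine on one carbon and C4 on the carbon opposite. C4 has a double bond to O9 and a single bond to O8, O8 is joined to O5, and O5 ends the chain with H5.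

Now the bonds, one pair of atoms at a time. N6-O5 forms, joining the ring nitrogen to the outer oxygen of the peroxy chain, and O5-O8 breaks. O5-H5 breaks as well, and H5-O9 forms on the oxygen of the carbonyl group. Around C4, the O8-C4 bond rises to a double bond and C4-O9 drops to a single bond. What is new in the products is this: N6 bears O5 and a formal positive charge, O5 bears a formal negative charge, and the acid group has the former H5 on O9 with O8 as its carbonyl oxygen.

Both barriers start from the separated molecules; B3LYP-D3(BJ)/def2-SVP is the level of geometries, harmonic frequencies and energies alike; the gases are ideal, 1 atm each, 298.15 K; in this class two molecules meet at the saddle point. The Gibbs free energy of activation is the electronic barrier plus the changes in zero-point energy and thermal enthalpy, plus the entropy term, which is minus the temperature times the change in entropy. This step's barrier goes from 11.5 kcal/mol in electronic energy to 21.4 kcal/mol in free energy: by +9.9 kcal/mol. Taken alone the entropy term amounts to +10.0 kcal/mol; joining two freely moving molecules into one unit at the saddle point trades translation and rotation for vibration. Counted over 58 of the class's steps, the correction has a median of +10.2 kcal/mol; the middle four fifths reach from +9.7 kcal/mol to +12.4 kcal/mol; the step told here lies inside that range. With 10.2 kcal/mol added, the electronic barrier met the barrier in free energy within 2.2 kcal/mol in at least four of five counted steps; the same serves for a further step of the class. On this step the rule predicts 21.7 kcal/mol, the calculation finds 21.4 kcal/mol, 0.3 kcal/mol away, inside the margin.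

How often such an estimate holds was counted on some computed cases of the class; for further cases it may hold less often.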